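Here is the step I am looking at, `Fc1ccccc1[C:5]#[N+:3][S-:6].CCO[C:2]#[CH:1]>>CCO[c:2]1[s:6][n:3][c:5](-c2ccccc2F)[cH:1]1`; which bonds change in it, and how high is its barrier?

Take the reacting atoms one at a time, starting from what is attached to them. In `Fc1ccccc1[C:5]#[N+:3][S-:6]`, C5 carries a phenyl ring with a fluorine on the ring carbon adjacent to the point of attachment; C5 is triple-bonded to N3, which bears a formal positive charge, and N3 is bonded to S6, which bears a formal negative charge. In `CCO[C:2]#[CH:1]`, C2 carries an ethoxy group through its oxygen, and C1, at the other end of the triple bond, carries a hydrogen.

The step drawn here, read from left to right, is a 1,3-dipolar cycloaddition of a nitrile sulfide to an alkyne.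

Two bonds form, one at each end of the three-atom chain C5, N3, S6. C5-C1 links the carbon bearing the fluorophenyl ring to the alkyne carbon bearing hydrogen. S6-C2 links the negatively charged sulfur to the alkyne carbon bearing the ethoxy group. Neither C5-N3 nor C1-C2 is drawn as a triple bond in the product `CCO[c:2]1[cH:1][c:5](-c2ccccc2F)[n:3][s:6]1`, and that product carries no formal charges. It is an isothiazole, a five-membered ring made of S6, N3, C5, C1 and C2.

The geometries are those optimised in the gas phase, and a solvent model enters by single-point energies on them; barriers are heights above the separated molecules; one level serves throughout, B3LYP-D3(BJ)/def2-SVP, and the energies are electronic.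

In the gas phase this step's barrier is 8.2 kcal/mol; in a conductor-like polarizable continuum model of toluene it is 9.4 kcal/mol; that makes a shift of +1.2 kcal/mol.

Among the steps counted for the class, 413 in all, eight of ten shifts lie from +1.0 kcal/mol to +2.0 kcal/mol, around a median of +1.3 kcal/mol; this step belongs to those counted and lies within that span.

If a further step of this class is in question, the barrier in the conductor-like model of toluene is estimated as the one in the gas phase plus 1.3 kcal/mol; that estimate has a margin of 0.7 kcal/mol, the span's greatest distance from the median; that margin is on the change of medium alone; more than half of the median shift is margin here (0.7 kcal/mol of 1.3 kcal/mol): the direction carries to a further step, the size much less so.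

Carried out on this step, the rule gives 8.2 kcal/mol plus 1.3 kcal/mol, that is 9.5 kcal/mol; in the conductor-like model of toluene the calculation finds 9.4 kcal/mol; the two lie 0.1 kcal/mol apart, inside the margin; with nothing added the gap would be 1.2 kcal/mol.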